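In `CC(C)/[CH:7]=[S+:3]/[O-:2].CNC(=O)[CH:9]=[CH2:5]>>CNC(=O)[C@@H:9]1[C@H:7](C(C)C)[S:3][O:2][CH2:5]1`, an isopropyl group sits on C7 of the sulfine, and a methylcarbamoyl group sits on C9 of the alkene. The step drawn here, read from left to right, is a 1,3-dipolar cycloaddition of a sulfine (a thiocarbonyl oxide) to an alkene. This sulfine has two forms, and this step starts from the one with the larger group on carbon across from the oxygen; its barrier and reaction energy count from that form alone. The sulfine is an open chain of three atoms: C7, which also bears one hydrogen, is drawn with a double bond to the positively charged S3, and S3 carries the negatively charged O2. In the alkene, C9 bears one hydrogen beside its amide carbonyl group and is double-bonded to C5, a methylene end. The amide nitrogen carries one methyl group and one hydrogen. Two bonds form: C7-C9 joins the carbon of the sulfine to the substituted alkene carbon, and O2-C5 joins the sulfine oxygen to the methylene end. C7-S3 drops to a single bond, and C9-C5 drops to a single bond. At the saddle point the reacting atoms form a ring of five atoms, endo for the methylcarbamoyl group and s-trans at its carbonyl group. The product is a neutral ring of five atoms, drawn as `CNC(=O)[C@H:9]1[CH2:5][O:2][S:3][C@H:7]1C(C)C`, with sulfur and oxygen as neighbours; C7 and C9 are now stereocentres, each bearing its original group.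
In this class two molecules meet at the saddle point; its barriers here are measured from the separated molecules, at B3LYP-D3(BJ)/def2-SVP, on that level's own geometries and harmonic frequencies, each gas ideal at 1 atm, 298.15 K. Zero-point energy, thermal enthalpy and entropy all change on the way up; the first two changes, and minus the temperature times the third, make the electronic barrier a free energy of activation. This step has an electronic barrier of 4.4 kcal/mol; in free energy it stands at 19.5 kcal/mol: a correction of +15.1 kcal/mol. At the saddle point the two partners travel and tumble as one body; the free motion that is lost shows in the entropy term, +14.2 kcal/mol by itself. The class is counted over 491 steps: their median correction is +14.9 kcal/mol, and four in five of them fall between +14.0 kcal/mol and +15.8 kcal/mol; the step told here lies inside that range. A margin of 0.9 kcal/mol around the electronic barrier plus 14.9 kcal/mol took in at least four in five of these steps: keep it for a further step. 4.4 kcal/mol plus 14.9 kcal/mol makes 19.3 kcal/mol; computed: 19.5 kcal/mol; the gap, 0.2 kcal/mol, lies inside the margin. The def2-SVP basis is too small for the bonds of oxidised sulfur. B3LYP-D3(BJ)/def2-SVP puts this step's electronic barrier too low: on the same geometries ωB97M-V/def2-TZVP gives 16.2 kcal/mol.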